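The isobutyl member: `CC(C)C[C@H:2]([O:9][CH:7]=[CH2:8])[CH:6]=[CH2:1]>>CC(C)C/[CH:2]=[CH:6]\[CH2:1][CH2:8][CH:7]=[O:9]`

The 4-pyridyl member: `c1cc([C@@H:2]([O:9][CH:7]=[CH2:8])[CH:6]=[CH2:1])ccn1>>c1cc(/[CH:2]=[CH:6]\[CH2:1][CH2:8][CH:7]=[O:9])ccn1`

Taken from left to right as drawn, the one reaction is a Claisen-type [3,3]-sigmatropic rearrangement of an allyl vinyl or allyl aryl ether, sulfide or amine and so is the other.

In the isobutyl member and the 4-pyridyl member alike, the left-hand side holds the same chain of six atoms: a vinyl group, C7 and C8, sits on the ether oxygen O9, and O9 sits on C2, which also carries a second vinyl group, C6 and C1. The right-hand side of each is an open-chain aldehyde with one carbon-carbon double bond and no ether oxygen. In both, C8-C1 forms, a new carbon-carbon single bond joining the two vinyl ends. O9-C2 breaks. C7-O9 rises to a double bond, the aldehyde carbonyl. C2-C6 rises to a double bond. C8-C7 drops to a single bond, and C6-C1 drops to a single bond.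

The one group that differs stands on C2, itself an atom whose bonds change. The isobutyl member has an isobutyl group there, attached through its methylene carbon; the 4-pyridyl member has a 4-pyridyl ring, attached through the ring carbon opposite the nitrogen. On the left-hand side the group shares C2 with O9 and C6. On the right-hand side it stands on one end of the new C2-C6 double bond, and C6, C1 and C8 lie between C2 and the aldehyde carbon C7.

A reaction energy is, for both members, the difference between the reactant and the product, each at its lowest located minimum, left-hand side subtracted from right-hand side; lower means further towards the negative; at 1.0 kcal/mol or less apart, two reaction energies are too close to call; gas phase and electronic energy are common to the four reaction energies; reactants and products keep the structures optimised at B3LYP-D3(BJ)/def2-SVP, at whichever level their energy is computed.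

For the reaction energy at M06-2X/def2-TZVP the calculation returns -14.4 kcal/mol for the isobutyl member and -16.3 kcal/mol for the 4-pyridyl member; the 4-pyridyl member's reaction energy is the lower of the two, by 1.9 kcal/mol.

The isobutyl member has a reaction energy of -16.4 kcal/mol at ωB97M-V/def2-TZVP, the 4-pyridyl member one of -18.0 kcal/mol; the difference comes to 1.6 kcal/mol, and the lower value belongs to the 4-pyridyl member.

The difference, the 4-pyridyl member's reaction energy less the isobutyl member's, is what a formal exchange would cost or give: the 4-pyridyl member's reaction forwards together with the isobutyl member's backwards.

From M06-2X/def2-TZVP to ωB97M-V/def2-TZVP, -2.0 kcal/mol is the shift of the isobutyl member's reaction energy and -1.7 kcal/mol that of the 4-pyridyl member's; the difference reads -1.9 kcal/mol at M06-2X/def2-TZVP and -1.6 kcal/mol at ωB97M-V/def2-TZVP and so changes by 0.3 kcal/mol.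

In this class, where 1,459 pairs of 1,490 reactions are counted, by size, reaction energies shift by 2.6 kcal/mol in the median and differences change by 0.3 kcal/mol; eight in ten differences change by no more than 0.5 kcal/mol; a lower member can be named at M06-2X/def2-TZVP in 1,037 pairs: at ωB97M-V/def2-TZVP the same member is lower in 982, the other in none, and the call is too close in 55; that count includes this pair.

Looking ahead to the next pair of this class, take the difference as it stands at M06-2X/def2-TZVP and use that value at ωB97M-V/def2-TZVP: eight pairs out of ten stay within 0.5 kcal/mol; the ranking is kept in 982 of 1,037 ranked pairs; one reaction energy alone shifts by 2.6 kcal/mol in the median, at least double the 0.3 kcal/mol of a difference; agreement between the two settings is counted; the accuracy of either level is a separate matter.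

The rule, applied to this pair, misses by 0.3 kcal/mol, within the 0.5 kcal/mol allowed; and the 4-pyridyl member keeps the lower reaction energy from M06-2X/def2-TZVP to ωB97M-V/def2-TZVP.

How often such an estimate holds was counted on some computed cases of the class; for further cases it may hold less often.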